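Question: in the step `COC(OC)[C:6]1=[CH:5][C:1](=O)[C:7]1(C)C>>COC(OC)[C:6]([CH:5]=[C:1]=O)=[C:7](C)C`, which bonds change, and how high is the barrier?

Answer. Start with the groups on the ring as drawn. The reactant is a cyclobutenone, a four-membered carbon ring made of C1, C5, C6 and C7. C1 is the carbonyl carbon, and its oxygen stands outside the ring. On one side of C1 stands C5, a ring carbon with one hydrogen, joined by a double bond to C6. C6 carries the dimethoxymethyl group, a carbon with two methoxy groups and one hydrogen. On the other side of C1 stands C7, a quaternary carbon with two methyl groups, whose ring bonds run to C1 and C6. C1-C7 is thus the single bond between the carbonyl carbon and the quaternary carbon.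

Now the other side of the arrow. The product `COC(OC)[C:6]([CH:5]=[C:1]=O)=[C:7](C)C` has no ring: it is an open chain with a ketene at its end. C1 stands at that end, doubly bonded to its oxygen and to C5. C5 still has its hydrogen. C6 still bears the dimethoxymethyl group, and C7 still bears its two methyl groups, but C7 has no link to C1 any more.

Setting the two drawings side by side gives the changes. C1-C7 breaks, and it is the one bond that breaks; no bond forms between atoms that were apart. C5-C6 drops to a single bond. C1-C5 rises to a double bond, and C6-C7 rises to a double bond. Read along the chain C1, C5, C6, C7, the single and double bonds swap places. The carbonyl oxygen stays doubly bonded to C1 on both sides of the arrow, and the dimethoxymethyl and methyl groups stay on their carbons.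

No structure was relaxed in a solvent: each number there rests on single points at the gas-phase geometries and is set against the gas phase; energies are electronic, at B3LYP-D3(BJ)/def2-SVP, the barrier counted from the minimum at the reactant end of the path; 0.5 kcal/mol or less counts as about the same. For this ring opening the calculation finds a barrier of 27.6 kcal/mol in the gas phase. For acetonitrile, the conductor-like model raises the barrier by 2.0 kcal/mol; SMD raises it by 2.0 kcal/mol. For toluene, the conductor-like model raises the barrier by 1.1 kcal/mol; SMD raises it by 1.1 kcal/mol. Of the two solvents in the conductor-like model, acetonitrile gives the higher barrier, by 0.9 kcal/mol. By charge is meant the IAO charge. The labelled atoms are the carbonyl carbon C1, the ring carbon C5 with its hydrogen, the ring carbon C6 with the dimethoxymethyl group and the quaternary ring carbon C7; at them C1-C7 breaks, C5-C6 drops to a single bond, C1-C5 rises to a double bond and C6-C7 rises to a double bond. The labelled atoms bear 0.11 e more charge, whatever its sign, at the transition state than at the reactant end of the path. Take 100 steps computed alike whose labelled atoms bear over 0.10 e more charge, signs aside, at the transition state: acetonitrile in the conductor-like model lowers the barrier in 64 of them, leaves it about the same in 21 and raises it in 15; this step is among the 15 with the higher barrier; in SMD acetonitrile raises this step's barrier.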